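How high is the barrier of the step `c1(nc(=O)n([C@@H]2CC[C@H](CO)O2)cn1)NC(c1ccc(-[c:9]2[n:8][n:4][c:5](C)[n:1][n:3]2)cc1)=O.CO[CH:10]=[CH2:6]>>C[C@@:5]12[N:1]=[N:3][C@@:9]([N:8]=[N:4]2)(c2ccc(cc2)C(Nc2ncn(c(n2)=O)[C@@H]2CC[C@H](CO)O2)=O)[CH2:6][C@@H:10]1OC`, and how long are C9-C6 and C5-C10 at its transition state?

On seeing the structures, the forecaster thought that the tetrazine ring of the substrate was electron-poor and that the methyl vinyl ether was electron-rich, so that the ring should act as the diene through C5 and C9 and the ether as the dienophile. It reasoned that the methoxy group would push electron density onto C6, which should make C6 the nucleophilic end of the alkene. The forecaster expected C6 to bond to C9, since the electron-withdrawing amide on the aryl ring should keep C9 electrophilic. The methyl group on C5 should make that carbon less electrophilic, and C5 should pair with C10, the more substituted alkene carbon. The forecaster reasoned that positive charge on C10 would be stabilized by the oxygen lone pair, and that this would let C5-C10 remain the longer of the two new bonds. Therefore the forecaster pictured a clearly asynchronous transition state, with C9-C6 shorter than C5-C10.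

For the barrier, the forecaster reasoned that the tetrazine ring would have to give up its ring bonding at a cost. It argued that the donor-acceptor interaction and the dispersion contact between the partners should offset much of this cost. The forecaster concluded that the methyl donor and the only moderately activating aryl group would keep the barrier from being much lower.

Read left to right, the step is a cycloaddition of an alkene to a tetrazine, as far as the bicycle that still holds nitrogen.

The drawings fix what changes. In the reactants, C5 and C9 belong to one six-membered ring, with two nitrogens between them on each side; C5 bears the methyl group and C9 the aryl group, and C6 and C10 share a double bond. In the product, C5 and C9 are the bridgeheads of the bicycle. C9-C6 and C5-C10 form, C6-C10 drops to a single bond, and N1-N3 and N8-N4 rise to double bonds. The ring bonds C5-N1, C5-N4, N3-C9 and C9-N8 drop to single bonds.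

For the energies, barriers count from the isolated molecules, in gas-phase electronic energy. A neural network potential named OrbMol v2 produced both energies and geometries. The potential was trained to match ωB97M-V with def2-TZVPD. A small network taught on related steps at the potential's target DFT level corrected geometries and energies alike.

The step as a whole comes with a -16.6 kcal/mol reaction energy, between the separated, relaxed molecules of the two sides. Its transition state stands at a barrier of 15.9 kcal/mol. The blind forecast of 11.0 kcal/mol for the barrier came out 4.9 kcal/mol too low. The barrier is that of one starting conformer.

The bonding at the saddle point is the next question. The charges and the Wiberg bond orders were taken from GFN2-xTB. The substrate has taken up electron density at the transition state, and the methyl vinyl ether has given up electron density at the transition state. The two new bonds stand at a bond order of 0.41 for C9-C6 in the transition structure and a bond order of 0.26 for C5-C10. The alkene bond comes out with a bond order of 1.43 for C6-C10. The ring bonds at C9 show a bond order of 1.17 for N3-C9 and a bond order of 1.19 for C9-N8, and those at C5 show a bond order of 1.24 for C5-N1 and a bond order of 1.24 for C5-N4. The nitrogen pairs have a bond order of 1.56 for N1-N3 and a bond order of 1.54 for N8-N4.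

Bond lengths remain. The calculation sets C9-C6 at 1.55 Å in the path's last minimum against C9-C6 at 2.00 Å at the transition state. The forecast of 2.05 Å for C9-C6 turned out 0.05 Å too long. For the other new bond, the optimised structures have a C5-C10 distance of 1.56 Å at the path's product end and C5-C10 at 2.20 Å in the transition structure. The forecast of 2.45 Å for C5-C10 proved 0.25 Å too long.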